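Start with what sits on the reacting atoms in `[CH:1]#[N+:7][CH2-:3].CC(C)[C:6]#[C:4]C>>CC(C)[C:6]1=[C:4](C)[CH:1]=[N:7][CH2:3]1`: C6 of the alkyne carries an isopropyl group and C4 a methyl group. The step drawn here, read from left to right, is a 1,3-dipolar cycloaddition of a nitrile ylide to an alkyne.

The ylide `[CH:1]#[N+:7][CH2-:3]` is a chain of three atoms: C1 at one end carries one hydrogen, C3 at the other end carries two, and N7 stands between them. The drawing puts the formal positive charge on N7 and the formal negative charge on C3. In the alkyne `C[C:4]#[C:6]C(C)C`, C4 and C6 are joined by a triple bond. C1-C4 and C3-C6 are the two new bonds, and C4-C6 is a double bond in the product `C[C:4]1=[C:6](C(C)C)[CH2:3][N:7]=[CH:1]1`. The triple bond between C1 and N7 is a double bond there too. The product is a five-membered ring of C1, N7, C3, C6 and C4, with no formal charges.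

As its zero a barrier has the separated molecules; a solvent model enters by single points alone, on the geometries optimised in the gas phase; the barriers told here are electronic energies, all at B3LYP-D3(BJ)/def2-SVP. In the gas phase this step's barrier is 10.1 kcal/mol; in a conductor-like polarizable continuum model of toluene it is 11.4 kcal/mol: the change of medium shifts the barrier by +1.3 kcal/mol. Looking at all 305 counted steps of this class, the shift of the barrier has +1.0 kcal/mol as its median and +0.6 kcal/mol to +1.4 kcal/mol as the span of eight in ten; this step belongs to those counted and lies within that span. Turning to a further step of this class, to get the barrier in the conductor-like model of toluene, add 1.0 kcal/mol to the one in the gas phase, plus or minus 0.4 kcal/mol, the span's greatest distance from the median; the margin speaks of the shift alone and leaves open whether the continuum model is right. Worked through for this step, 10.1 kcal/mol plus 1.0 kcal/mol equals 11.1 kcal/mol; the calculation in the conductor-like model of toluene gives 11.4 kcal/mol, and that leaves 0.3 kcal/mol, inside the margin; with nothing added the gap would be 1.3 kcal/mol.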